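`[cH:8]1[cH:10][n:7][n:4][cH:9][n:5]1.CC(C)O[CH:2]=[CH2:3]`

Which bonds have to be made and broken between C10, C9, C2 and C3? Here is the step as drawn, with the azine and the alkene on the left and one bicyclic product on the right: `[cH:8]1[cH:10][n:7][n:4][cH:9][n:5]1.CC(C)O[CH:2]=[CH2:3]>>CC(C)O[C@@H:2]1[C@H:10]2[CH:8]=[N:5][C@H:9]([N:4]=[N:7]2)[CH2:3]1`. As drawn, from left to right, this step is a Diels-Alder reaction of an azine with an alkene. Start on the left. What is the azine? It is a six-membered ring of three carbons and three nitrogens, running C8, C10, N7, N4, C9, N5 and back to C8, with one hydrogen on each carbon. You can see that C9 has two nitrogen neighbours, N4 and N5, whereas C10 has one nitrogen neighbour, N7, and one carbon neighbour, C8. And the alkene? It is isopropyl vinyl ether: C2 carries one hydrogen and the oxygen of the isopropoxy group, and C3, the other end of the double bond, carries two hydrogens. What is new on the right? C10-C2 forms and C9-C3 forms. What is gone? No pair of bonded atoms comes apart, but C2-C3 drops to a single bond. C10 and C9 are now the bridgeheads of the product, joined by three bridges of two atoms each. In two of these bridges, N7-N4 rises to a double bond and C8-N5 rises to a double bond. C10-N7, N4-C9, C8-C10 and C9-N5 each drop to a single bond. Reaction energies are differences between the separate, relaxed molecules of the two sides; the geometries come from B3LYP-D3(BJ)/def2-SVP and stay the same at both levels; the energies are electronic, in the gas phase. From B3LYP-D3(BJ)/def2-SVP to B3LYP-D3(BJ)/def2-TZVP this step's reaction energy goes from -11.6 kcal/mol to -6.2 kcal/mol: a shift of +5.4 kcal/mol. Among the 586 steps counted for this class, the same change of level shifts the reaction energy by +6.0 kcal/mol in the median, by +5.1 kcal/mol to +7.5 kcal/mol in eight of ten; this step, one of those counted, lies inside that span. As to a further step of the class, the class's rule gives its reaction energy at B3LYP-D3(BJ)/def2-TZVP as the one at B3LYP-D3(BJ)/def2-SVP plus 6.0 kcal/mol, give or take 1.5 kcal/mol, as far as that span reaches from the median; the margin is on the shift between the two levels alone, not on how accurate either level is. On this step: -11.6 kcal/mol plus 6.0 kcal/mol gives -5.6 kcal/mol; the calculation at B3LYP-D3(BJ)/def2-TZVP has -6.2 kcal/mol, a gap of 0.6 kcal/mol, inside the margin. For steps of this kind the more reliable ωB97M-V/def2-TZVP puts the reaction energy about 10 kcal/mol lower than B3LYP-D3(BJ)/def2-TZVP does, which would make it about -16 kcal/mol for this step.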